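`CC(C)(C)[O:6][C:5](=[O:2])[N:3]1[CH2:1]CN(C(=O)c2cn(-c3nc4ccccc4s3)nn2)C[CH2:4]1`

A: Beside the moving bond, C5 carries the carbonyl oxygen O2 and the oxygen O6 with its tert-butyl group, and N3 carries the ring methylene carbons C1 and C4.

B: Show me the whole molecule.

A: `CC(C)(C)[O:6][C:5](=[O:2])[N:3]1[CH2:1]CN(C(=O)c2cn(-c3nc4ccccc4s3)nn2)C[CH2:4]1`

B: I read a piperazine ring. Its far nitrogen bears an amide carbonyl attached to a triazole, and the triazole carries a benzothiazole at one of its nitrogens.

A: The source is the neural network potential OrbMol v2.

B: Name the step for me.

A: The step is a rotation about the carbon-nitrogen bond of a carbamate.

B: Then C5-N3 is the axis. O2, O6 and the tert-butyl group travel around it on one side, and C1 and C4 stay with the piperazine ring on the other. The amide and both aromatic rings lie at the far end of that ring.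

A: The drawing leaves some matters open.

B: Which of C1 and C4 faces O2 at each end, and how do the ends differ? What happens along C5-N3 and at N3 on the way over the top? What does the crossing cost?

A: Take the ends first. C1 and C4 trade places: C1 is on the side of O2 at the start, C4 at the end. The drawing makes C1 and C4 equivalent: the two ends differ only in how the rest is folded.

B: Give me the angles about the axis.

A: At the start the torsion angle O2-C5-N3-C4 is about -175°, at the saddle point 64°, at the end about 0°. The dihedral angle O2-C5-N3-C1 goes from about -5° at the start to -62° at the saddle point and to about 180° at the end.

B: Now stop at the top of the path and describe the shape there.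

A: At the saddle point C1 and C4 straddle the carbonyl plane and lean toward O2. At the saddle point C5-N3 comes to 1.43 Å; it is 1.36 Å at the start and 1.36 Å at the end. The total of the bond angles around N3 reads about 335° at the saddle point, against 359° at the start and 360° at the end.

B: And the bonds from C5 to its oxygens?

A: C5-O6 reads 1.33 Å at the saddle point, against 1.35 Å at the start and 1.35 Å at the end. C5-O2 keeps the value 1.21 Å from start to end.

B: On to the energies.

A: Numbers mean electronic energy, gas phase, with barriers from the first minimum, where nothing else is named. Start and end differ by 0.8 kcal/mol in electronic energy and count as level. In free energy the end lies at 0.7 kcal/mol against the start.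

B: And the crossing itself?

A: The path passes a saddle point 16.1 kcal/mol above the start in electronic energy, and the thermal treatment gives 16.8 kcal/mol as a free energy barrier after Grimme. Only one starting conformer was followed.

B: Did the calculation follow the carbonyl group over the top in both senses of turning?

A: Only one of the two ways over the top was computed.

B: And what level stands behind all these figures?

A: The potential stands in for ωB97M-V/def2-TZVPD.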